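The methyl member is `C[C@@H]1[C@@H](C)[C@H:9]2[CH:5]=[N:6][C@:2]1(C)[N:7]=[N:4]2>>C[C@@H]1[C@@H](C)[CH:9]=[CH:5][N:6]=[C:2]1C.[N:4]#[N:7]`, and the nitro member is `C[C@@H]1[C@@H]([N+](=O)[O-])[C@:2]2(C)[N:6]=[CH:5][C@H:9]1[N:4]=[N:7]2>>C[C@@H]1[C@@H]([N+](=O)[O-])[C:2](C)=[N:6][CH:5]=[CH:9]1.[N:4]#[N:7]`. The two reactions shown share their class: either one, taken from left to right as drawn, is a retro-Diels-Alder loss of dinitrogen from the bridged adduct of an azine and an alkene or allene.

Both members share the same labelled atoms and the same bond changes. The left-hand side of each is one bridged bicycle with C2 and C9 as bridgeheads. Three bridges of two atoms each link them: N7 and N4 joined by a double bond, N6 and C5 joined by a double bond, and two unlabelled carbons, of which the one bonded to C9 carries a methyl group in both members. The right-hand side of each holds two molecules. One is dinitrogen, the other a six-membered ring of one nitrogen atom and five carbon atoms. C2-N7 and N4-C9 are gone. The right-hand side has no connection between atoms that were unconnected on the left-hand side. C2-N6 rises to a double bond, C9-C5 rises to a double bond, N7-N4 rises to a triple bond, and C5-N6 drops to a single bond. The one changed group stands on the unlabelled carbon bonded to C2: a methyl group in the methyl member, a nitro group in the nitro member. On both sides of each reaction this group is next to C2, on a carbon whose own bonds stay as drawn.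

Neither the level nor the medium changes: each number is a reaction energy at B3LYP-D3(BJ)/def2-SVP in the gas phase; the structures of reactants and products were optimised once, at B3LYP-D3(BJ)/def2-SVP, and their harmonic frequencies come from that level too; a reaction energy is, for both members, the difference between the separate, relaxed molecules of the two sides, left-hand side subtracted from right-hand side; lower means further towards the negative; at 1.0 kcal/mol or less apart, two reaction energies are too close to call; a molecule's zero-point-corrected energy takes in, beside the electronic energy, the energy that its harmonic vibrations keep at absolute zero. In electronic energy the reaction energy of the methyl member is -31.5 kcal/mol and that of the nitro member -33.6 kcal/mol; the nitro member's reaction energy is the lower of the two, by 2.1 kcal/mol. For the reaction energy in the zero-point-corrected energy the calculation returns -35.5 kcal/mol for the methyl member and -37.6 kcal/mol for the nitro member: a difference of 2.1 kcal/mol, and the nitro member lies lower. Subtracting the methyl member's reaction energy from the nitro member's gives the energy of a formal exchange: the nitro member's reaction forwards, the methyl member's backwards. As the kind of energy changes, the methyl member's reaction energy shifts by -4.0 kcal/mol, the nitro member's by -4.0 kcal/mol: the difference stays at -2.1 kcal/mol, the same to the tenth. Within the class (416 counted pairs from 385 reactions), the median shift of a reaction energy is 4.1 kcal/mol in size, the median change of a difference 0.1 kcal/mol; eight in ten differences change by 0.2 kcal/mol or less; ranking is possible in electronic energy for 191 pairs: in the zero-point-corrected energy the ranking comes out the same in 183, opposite in none, too close to call in 8; this pair was itself counted for the class. On a further pair from this class, no correction is applied: the difference in electronic energy is taken over in the zero-point-corrected energy, and eight times out of ten that misses by 0.2 kcal/mol or less; in 183 of the 191 ranked pairs the lower member stays the same; single reaction energies are shifted at least twice as much, 4.1 kcal/mol against 0.1 kcal/mol in the median; whether the harmonic treatment is right in itself, these counts do not say. The rule holds exactly here: the difference is the same to the tenth at both settings; the ranking is the same both times: the nitro member lies lower in electronic energy and in the zero-point-corrected energy.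

How often such an estimate holds was counted on some computed cases of the class; for further cases it may hold less often.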